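`C/[C:8](c1ccccc1Cl)=[S+:9]\[O-:3].FC(F)(F)[C:4]#[CH:5]`

C8-C4 and O3-C5 are the new bonds that have to be made here, and in the same step C8-S9 drops to a single bond and C4-C5 drops to a double bond. The whole change is `C/[C:8](c1ccccc1Cl)=[S+:9]\[O-:3].FC(F)(F)[C:4]#[CH:5]>>C[C@@:8]1(c2ccccc2Cl)[S:9][O:3][CH:5]=[C:4]1C(F)(F)F`. Every atom of the two reactants stands in the product.

One reactant, `C/[C:8](c1ccccc1Cl)=[S+:9]\[O-:3]`, is a neutral molecule drawn with separated charges: C8 is doubly bonded to S9, S9 carries the positive charge, and O3, bonded to S9 alone, carries the negative charge. C8 bears two further groups, a methyl group and a phenyl ring with a chlorine atom ortho to the point of attachment. Across the double bond, as drawn, O3 stands cis to the methyl group and trans to the aryl ring. The other reactant, `FC(F)(F)[C:4]#[CH:5]`, is a terminal alkyne: C5 carries a hydrogen atom and C4 carries a trifluoromethyl group. C8 and O3 are the two ends of the chain C8, S9, O3, and the two alkyne carbons bridge those ends. At the transition state the reacting atoms form a ring of five atoms.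

The product, `C[C@@:8]1(c2ccccc2Cl)[S:9][O:3][CH:5]=[C:4]1C(F)(F)F`, is a five-membered ring that runs C8, S9, O3, C5, C4 and back to C8. Its formal charges are gone: S9 is a neutral sulfur linking C8 to O3, and O3 is a neutral oxygen linking S9 to C5. C8 is now a saturated ring carbon that keeps its methyl group and its chlorinated aryl ring, and it is a stereocentre, drawn in one configuration. C5 keeps its hydrogen atom and C4 keeps its trifluoromethyl group, and the ring's double bond lies between these two atoms. The carbon bearing the trifluoromethyl group is thus the direct ring neighbour of C8, and the carbon bearing hydrogen is the direct ring neighbour of O3.

This reaction's class has a card, which rests on 33 reactions of our own computing; each is, as drawn, a 1,3-dipolar cycloaddition of a sulfine (a thiocarbonyl oxide) to an alkyne, and has a path that joins its two ends; all of them are computed here along the path that bonds the substituted carbon of the alkyne to the carbon end of the dipole, and vary in the group trans to the oxygen on the thiocarbonyl S-oxide's methyl-bearing carbon and in the group on the triple bond; of this reaction the same holds, and the card was counted without it. Energies are electronic energies at ωB97M-V/def2-TZVP//B3LYP-D3(BJ)/def2-SVP in the gas phase; a barrier counts from the separated molecules. The card's barriers have a median of 19.5 kcal/mol, which is the card's estimate for this reaction; eight of ten lie between 17.0 kcal/mol and 23.7 kcal/mol. Tried on its own members, each left out in turn, the median of the others misses the calculated barrier by 1.9 kcal/mol on the mean; 64% of these estimates lie within two kcal/mol. Calculated, this reaction's barrier is 18.8 kcal/mol. This barrier lies inside the span in which eight of ten of the card's barriers lie. The estimate is 0.7 kcal/mol too high; this miss is smaller than the card's mean error, 1.9 kcal/mol. At the saddle point, for C8-C4 the card's middle eight tenths run from 2.32 Å to 2.54 Å; the median of all, 2.41 Å, is the estimate; the calculated length, 2.39 Å, lies 0.02 Å from it; for O3-C5 the card's middle eight tenths run from 1.90 Å to 2.04 Å; the median of all, 1.97 Å, is the estimate; the calculated length, 1.99 Å, lies 0.02 Å from it. C8-C4 is the longer of the two forming bonds in the card's estimate and in the calculation alike. As judged by how far its bonds have changed, the saddle point is early.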